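Look with me at the reactant, `C[N:9]([CH2:4][CH:3]=[CH2:2])[C:5](c1ccco1)=[CH2:7]`, and read what hangs on the reacting atoms. N9 carries a methyl group, the allyl chain that starts at C4, and the vinylic carbon C5. C5 in turn bears a furyl ring and is doubly bonded to the methylene end C7. At the other end of the allyl chain you find the methylene carbon C2, doubly bonded to C3.

What has to happen to reach the product, `C/[N:9]=[C:5](/c1ccco1)[CH2:7][CH2:2][CH:3]=[CH2:4]`? C7-C2 forms and N9-C4 breaks. Around these two events the double bonds are redrawn. C5-N9 rises to a double bond, and C4-C3 rises to a double bond. C7-C5 drops to a single bond, and C3-C2 drops to a single bond. The methyl group stays on N9 and the furyl ring stays on C5 throughout.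

What shape does the saddle point take? There the reacting atoms form a ring of six atoms, and the calculation finds it as a boat. The saddle point and the minima on both sides were optimised at B3LYP-D3(BJ)/def2-SVP in the gas phase; each of the other levels was applied as a single point to those same structures.

Now the questions you need to carry with you. How high is the barrier of this step? And how much does that number depend on the level that you name beside it? Before any energy, a word on convention: unless something else is named, an energy here is an electronic energy at B3LYP-D3(BJ)/def2-SVP in the gas phase, and a barrier is counted from the reactant at its lowest located minimum.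

Take the shifts before the barriers themselves, one level after another. You begin with the one that keeps the basis set: going from B3LYP-D3(BJ)/def2-SVP to PBE0-D3(BJ)/def2-SVP//B3LYP-D3(BJ)/def2-SVP, in electronic energy in the gas phase, raises the barrier, counted from the reactant at its lowest located minimum, by 3.6 kcal/mol. Next in line, going from B3LYP-D3(BJ)/def2-SVP to PBE0-D3(BJ)/def2-TZVP//B3LYP-D3(BJ)/def2-SVP, in electronic energy in the gas phase, raises the barrier, counted from the reactant at its lowest located minimum, by 1.2 kcal/mol. Then, going from B3LYP-D3(BJ)/def2-SVP to M06-2X/def2-TZVP//B3LYP-D3(BJ)/def2-SVP, in electronic energy in the gas phase, raises the barrier, counted from the reactant at its lowest located minimum, by 4.6 kcal/mol. To finish the round, going from B3LYP-D3(BJ)/def2-SVP to ωB97X-D/def2-TZVP//B3LYP-D3(BJ)/def2-SVP, in electronic energy in the gas phase, raises the barrier, counted from the reactant at its lowest located minimum, by 5.8 kcal/mol.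

And the barriers? At the geometry's own level the step has a 39.0 kcal/mol barrier in electronic energy above the reactant at its lowest located minimum at B3LYP-D3(BJ)/def2-SVP in the gas phase. The next single point yields a 42.6 kcal/mol barrier in electronic energy above the reactant at its lowest located minimum at PBE0-D3(BJ)/def2-SVP//B3LYP-D3(BJ)/def2-SVP in the gas phase. After it you get a 40.3 kcal/mol barrier in electronic energy above the reactant at its lowest located minimum at PBE0-D3(BJ)/def2-TZVP//B3LYP-D3(BJ)/def2-SVP in the gas phase. The fourth entry is a 43.6 kcal/mol barrier in electronic energy above the reactant at its lowest located minimum at M06-2X/def2-TZVP//B3LYP-D3(BJ)/def2-SVP in the gas phase. The series closes with a 44.9 kcal/mol barrier in electronic energy above the reactant at its lowest located minimum at ωB97X-D/def2-TZVP//B3LYP-D3(BJ)/def2-SVP in the gas phase.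

What does the step give back once the product is reached? At the geometry's own level there is a reaction energy in electronic energy between the separate, relaxed molecules of the two sides at B3LYP-D3(BJ)/def2-SVP in the gas phase that comes to -7.0 kcal/mol. In the same order as before, you then have a reaction energy in electronic energy between the separate, relaxed molecules of the two sides at PBE0-D3(BJ)/def2-SVP//B3LYP-D3(BJ)/def2-SVP in the gas phase that comes to -7.0 kcal/mol. Then comes a reaction energy in electronic energy between the separate, relaxed molecules of the two sides at PBE0-D3(BJ)/def2-TZVP//B3LYP-D3(BJ)/def2-SVP in the gas phase that comes to -7.6 kcal/mol. Behind it stands a reaction energy in electronic energy between the separate, relaxed molecules of the two sides at M06-2X/def2-TZVP//B3LYP-D3(BJ)/def2-SVP in the gas phase that comes to -6.1 kcal/mol. The remaining level yields a reaction energy in electronic energy between the separate, relaxed molecules of the two sides at ωB97X-D/def2-TZVP//B3LYP-D3(BJ)/def2-SVP in the gas phase that comes to -8.2 kcal/mol.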